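What sits on the atoms that must change? In `C[C@@:1]1(c2cccc([N+](=O)[O-])c2)[CH:9]=[CH:6][CH2:8][S:5]1(=O)=O`, C1 carries a methyl group and a nitrophenyl ring, and it is bonded to S5. S5 carries two oxygens and also holds C8, a methylene end. C9 and C6 are the two carbons joined by the double bond, and the sulfur-containing ring has five members. The step as drawn is `C[C@@:1]1(c2cccc([N+](=O)[O-])c2)[CH:9]=[CH:6][CH2:8][S:5]1(=O)=O>>C/[C:1](c1cccc([N+](=O)[O-])c1)=[CH:9]/[CH:6]=[CH2:8].O=[S:5]=O`.

As drawn, from left to right, this step is a cheletropic loss of sulfur dioxide from a 3-sulfolene to a diene.

Both C1-S5 and C8-S5 break, and the sulfur leaves with its two oxygens. C1-C9 and C6-C8 each rise to a double bond, and C9-C6 drops to a single bond.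

What should that cost? The forecaster reasoned that both carbon-sulfur bonds would stretch in one motion. The forecaster argued that turning C1 into a planar carbon should lower the barrier, and it thought that the aryl ring's new conjugation with the diene would lower it too. For the overall step, the forecaster judged that breaking two carbon-sulfur bonds would make the electronic balance uphill, and it thought that the new conjugation would pull the value back toward neutral.

A sceptic wants the convention settled before any figure. Unless something else is named, an energy here is an electronic energy at ωB97M-V/def2-TZVP on geometries from B3LYP-D3(BJ)/def2-SVP in the gas phase, and a barrier is counted from the reactant at its lowest located minimum.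

How high is the saddle point, then? The climb comes out as a 32.5 kcal/mol barrier in electronic energy above the reactant at its lowest located minimum at ωB97M-V/def2-TZVP//B3LYP-D3(BJ)/def2-SVP in the gas phase. The blind forecast of 28.0 kcal/mol for the barrier in electronic energy above the reactant at its lowest located minimum at ωB97M-V/def2-TZVP//B3LYP-D3(BJ)/def2-SVP in the gas phase lies 4.5 kcal/mol under the calculated value.

That figure holds no vibrations, so what happens once they enter? The calculation next has a 30.1 kcal/mol barrier in electronic energy with zero-point energy above the reactant at its lowest located minimum at ωB97M-V/def2-TZVP//B3LYP-D3(BJ)/def2-SVP in the gas phase.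

The enthalpy of activation is the difference in heat content between the saddle point and the reactant, which adds the vibrational, rotational and translational terms at a given temperature to the electronic difference. Here the figure is a 30.7 kcal/mol barrier in enthalpy above the reactant at its lowest located minimum at ωB97M-V/def2-TZVP//B3LYP-D3(BJ)/def2-SVP in the gas phase.

The following rung of the ladder stands at a 29.0 kcal/mol barrier in free energy (harmonic, 1 atm) above the reactant at its lowest located minimum at ωB97M-V/def2-TZVP//B3LYP-D3(BJ)/def2-SVP in the gas phase. Do the softest vibrations matter? A separate treatment of them yields a 29.2 kcal/mol barrier in free energy (low modes after Grimme, 1 atm) above the reactant at its lowest located minimum at ωB97M-V/def2-TZVP//B3LYP-D3(BJ)/def2-SVP in the gas phase. And the standard state? The two figures now read a 29.0 kcal/mol barrier in free energy (harmonic, 1 M) above the reactant at its lowest located minimum at ωB97M-V/def2-TZVP//B3LYP-D3(BJ)/def2-SVP in the gas phase and a 29.2 kcal/mol barrier in free energy (low modes after Grimme, 1 M) above the reactant at its lowest located minimum at ωB97M-V/def2-TZVP//B3LYP-D3(BJ)/def2-SVP in the gas phase.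

One question remains about the barrier: how much hangs on the method, with the structures left as they are? Keeping the structures of the saddle point and of the minima on both sides as B3LYP-D3(BJ)/def2-SVP gave them, the barrier in electronic energy above the reactant at its lowest located minimum in the gas phase is 18.6 kcal/mol at B3LYP-D3(BJ)/def2-SVP, 26.1 kcal/mol at PBE0-D3(BJ)/def2-SVP, 30.0 kcal/mol at PBE0-D3(BJ)/def2-TZVP, 27.6 kcal/mol at ωB97X-D/def2-SVP and 32.5 kcal/mol at ωB97M-V/def2-TZVP. Each change can be taken singly. In electronic energy in the gas phase, the change from B3LYP-D3(BJ)/def2-SVP to PBE0-D3(BJ)/def2-SVP//B3LYP-D3(BJ)/def2-SVP raises the barrier, counted from the reactant at its lowest located minimum, by 7.4 kcal/mol. In electronic energy in the gas phase, the change from B3LYP-D3(BJ)/def2-SVP to PBE0-D3(BJ)/def2-TZVP//B3LYP-D3(BJ)/def2-SVP raises the barrier, counted from the reactant at its lowest located minimum, by 11.4 kcal/mol. In electronic energy in the gas phase, the change from B3LYP-D3(BJ)/def2-SVP to ωB97X-D/def2-SVP//B3LYP-D3(BJ)/def2-SVP raises the barrier, counted from the reactant at its lowest located minimum, by 9.0 kcal/mol.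

Where does the step lead? The calculation arrives at a reaction energy of 10.7 kcal/mol in electronic energy between the minima at the two ends of the path at ωB97M-V/def2-TZVP//B3LYP-D3(BJ)/def2-SVP in the gas phase. Beside it stands a reaction energy of -0.5 kcal/mol in electronic energy between the minima at the two ends of the path at B3LYP-D3(BJ)/def2-SVP in the gas phase. The remaining figure is a reaction energy of 13.9 kcal/mol in electronic energy between the separate, relaxed molecules of the two sides at ωB97M-V/def2-TZVP//B3LYP-D3(BJ)/def2-SVP in the gas phase. The blind forecast of 10.0 kcal/mol for the reaction energy in electronic energy between the separate, relaxed molecules of the two sides at ωB97M-V/def2-TZVP//B3LYP-D3(BJ)/def2-SVP in the gas phase lies 3.9 kcal/mol under the calculated value.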